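`C[C@:2]1(c2ccncc2)[CH:8]=[CH:9][CH2:1][S:6]1(=O)=O>>C/[C:2](c1ccncc1)=[CH:8]\[CH:9]=[CH2:1].O=[S:6]=O`

`COc1ccc([C@:2]2(C)[CH:8]=[CH:9][CH2:1][S:6]2(=O)=O)cc1>>COc1ccc(/[C:2](C)=[CH:8]/[CH:9]=[CH2:1])cc1.O=[S:6]=O`

One class holds both reactions shown: taken from left to right as drawn, either one is a cheletropic loss of sulfur dioxide from a 3-sulfolene to a diene.

One swap separates the two drawings: the group on C2 is 4-pyridyl in the 4-pyridyl member and 4-methoxyphenyl in the 4-methoxyphenyl member. Everything else in these notes applies to both.

Left-hand side: one molecule, a five-membered ring closed by S6, C1, C9, C8 and C2. S6 carries two oxygens, C1 is a methylene, C8 and C9 share the ring's double bond, and C2 carries a methyl group beside the varied group.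

Right-hand side: two molecules. One is an open-chain diene running C2, C8, C9, C1. The other is sulfur dioxide, made of S6 and its two oxygens.

Gone on the right: C2-S6 breaks and C1-S6 breaks, and the ring is open. Between the carbons, C2-C8 rises to a double bond, C9-C1 rises to a double bond, and C8-C9 drops to a single bond. Note for later: the right-hand side links no two atoms that were unlinked on the left.

Where the varied group sits: directly on C2, an atom whose bonds change, on both sides. On the left, that C2 is bonded to S6; on the right, it is one end of the diene, with C1 at the other end. The atoms that tell the two groups apart lie further off: the ring nitrogen of the 4-pyridyl group and the methoxy group of the 4-methoxyphenyl group, each at the ring position opposite the bond to C2.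

Right-hand side less left-hand side, taken between the separate, relaxed molecules of the two sides: that is either member's reaction energy; reactants and products keep their gas-phase structures, and the solvent model is applied to these in a single-point calculation; the level B3LYP-D3(BJ)/def2-SVP and electronic energy are common to the four reaction energies; reaction energies are ranked with their signs, the more negative being the lower, and not ranked at 1.0 kcal/mol or less apart.

Taken in the gas phase, the reaction energy is 5.4 kcal/mol in the 4-pyridyl member's case and 6.6 kcal/mol in the 4-methoxyphenyl member's, so that the 4-pyridyl member lies 1.2 kcal/mol lower.

In a conductor-like polarizable continuum model of toluene, 6.7 kcal/mol is computed as the reaction energy of the 4-pyridyl member, 7.9 kcal/mol as that of the 4-methoxyphenyl member: the 4-pyridyl member is lower in reaction energy by 1.2 kcal/mol.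

Subtracting the 4-pyridyl member's reaction energy from the 4-methoxyphenyl member's gives the energy of a formal exchange: the 4-methoxyphenyl member's reaction forwards, the 4-pyridyl member's backwards.

The step from the gas phase to the conductor-like model of toluene changes the reaction energy of the 4-pyridyl member by +1.3 kcal/mol and that of the 4-methoxyphenyl member by +1.3 kcal/mol: the difference stays at +1.2 kcal/mol, the same to the tenth.

For this class the count runs over 365 pairs, which draw on 285 reactions: a reaction energy shifts by 1.7 kcal/mol in the median, a difference by 0.2 kcal/mol (sizes only); eight in ten differences change by 0.5 kcal/mol at most; a lower member is named in the gas phase in 269 pairs; in the conductor-like model of toluene that member stays lower in 262, gives way in none, and the call is too close in 7; this pair was itself counted.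

For one more pair from the class, the difference in the gas phase serves as the estimate in the conductor-like model of toluene, to within 0.5 kcal/mol eight times out of ten; the lower member stays the lower in 262 of 269 pairs that can be ranked; single reaction energies are shifted at least twice as much, 1.7 kcal/mol against 0.2 kcal/mol in the median; the counts compare one setting with the other and give no verdict on the continuum model.

The rule holds exactly here: the difference is the same to the tenth at both settings; the ranking is the same both times: the 4-pyridyl member lies lower in the gas phase and in the conductor-like model of toluene.

How often such an estimate holds was counted on some computed cases of the class; for further cases it may hold less often.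

The gas-phase reaction energies are better taken from ωB97M-V/def2-TZVP, which on the same geometries gives +13.6 kcal/mol for the 4-pyridyl member and +14.8 kcal/mol for the 4-methoxyphenyl member.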